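Bonds to account for in `CC(C)(C)O[C:5]1=[CH:6][CH2:4][S:2](=O)(=O)[C@@H:8]1C>>CC(C)(C)O/[C:5](=[CH:8]/C)[CH:6]=[CH2:4].O=[S:2]=O`: C8-S2 and C4-S2 break, and nothing forms between atoms that were apart. What gets made is two double bonds out of existing single bonds: C8-C5 rises to a double bond, and C6-C4 rises to a double bond. The ring double bond goes the other way: C5-C6 drops to a single bond.

Now the structures, atom by atom, for later me. The reactant is a five-membered ring of four carbons and one sulfur. S2 carries two oxygens, each drawn with a double bond, and it is tied into the ring at C4 and C8. C4 is a methylene carbon. C6 is a ring alkene carbon with one hydrogen. C5 is the other alkene carbon and holds the tert-butoxy group through its oxygen. C8 carries a methyl group and one hydrogen, and it is the stereocentre of the ring.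

Same reading on the product side. S2 leaves with its two oxygens as sulfur dioxide, with no carbon attached. What stays is an open chain of four carbons, running C8, C5, C6, C4, with the methyl group on C8 and the tert-butoxy group on C5. That chain is a diene: C4 is now a terminal methylene, C8 is now an alkene carbon, and the stereocentre at C8 is gone, with a drawn double-bond geometry in its place.

Every one of the five ring bonds changes in this step, and no bond outside the ring does. One molecule goes in, two come out. How high is the barrier for taking this ring apart?

No structure was relaxed in a solvent: each number there rests on single points at the gas-phase geometries and is set against the gas phase; energies are electronic, at B3LYP-D3(BJ)/def2-SVP, the barrier counted from the minimum at the reactant end of the path; 0.5 kcal/mol or less counts as about the same. In the calculation, the loss of sulfur dioxide has a barrier of 21.5 kcal/mol in the gas phase. The conductor-like model raises the barrier by 0.5 kcal/mol in acetonitrile and raises it by 0.5 kcal/mol in toluene: both count as about the same as in the gas phase. SMD raises the barrier by 0.7 kcal/mol in acetonitrile and raises it by 0.7 kcal/mol in toluene. Which of the two continuum models is used, the conductor-like one or SMD, moves the barrier by no more than 0.5 kcal/mol for either solvent. The charges are IAO charges. The labelled atoms are S2 and the ring carbons C4, C5, C6 and C8 as drawn: C8-S2 and C4-S2 break, C8-C5 rises to a double bond, C6-C4 rises to a double bond, and C5-C6 drops to a single bond. The labelled atoms bear 0.64 e less charge, whatever its sign, at the transition state than at the reactant end of the path. Of every 100 steps computed alike whose labelled atoms bear over 0.10 e less charge, signs aside, at the transition state, acetonitrile in the conductor-like model lowers the barrier in 31, leaves it about the same in 35 and raises it in 34: this step is one of the 35 with about the same barrier; in SMD acetonitrile raises this step's barrier. With the geometries unchanged, a better level, ωB97M-V/def2-TZVP, gives this step a gas-phase barrier of 37.7 kcal/mol.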